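Look at the groups on the reacting atoms of this step as drawn: `C=[C:1]1O[C:2](O)=[C:9](N)[N:6]1N>>C=[C:1]1O[C@@:2]1(O)/[C:9](N)=[N:6]/N`. A class means here the same pattern of bonds that form, break or change their order, between the same elements; its members are steps of two public data sets, computed anew. What do you see on the left-hand side? You see a five-membered ring made of C1, the ring oxygen, C2, C9 and N6. C1 carries a methylene group through a double bond outside the ring, and it is bonded to the ring oxygen and to N6. C2 bears a hydroxyl group and is bonded to that same ring oxygen. C9 bears an amino group, and N6 bears an amino group of its own. C2 and C9 share the one double bond inside the ring.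

Now, how far apart are C1 and C2 in this drawing? You can see that they are two ring atoms with the oxygen between them, and no bond joins them yet. Which bonds change? N6-C1 breaks, and the five-membered ring opens at that point. C2-C1 forms in the same step, across the oxygen. N6-C9 rises to a double bond, and C2-C9 drops to a single bond. What happens to the oxygen? It stays bonded to C1 and to C2. At the saddle point, the reacting atoms C1, C2, C9 and N6 form a ring of four atoms.

What is new in the product? You now have a three-membered ring of C1, C2 and the oxygen, with the methylene group on C1. C2 bears its hydroxyl group and an open chain that ends in the amino group on N6.

The geometries come from B3LYP-D3(BJ)/def2-SVP; the barriers, electronic energies in the gas phase, count from the minimum at the reactant end of the path. The barrier of this step: 65.1 kcal/mol at B3LYP/def2-SVP; 65.8 kcal/mol at B3LYP-D3(BJ)/def2-SVP; the move, +0.7 kcal/mol. That move has a median of -0.1 kcal/mol in its class (196 steps computed alike) and runs from -1.3 kcal/mol to +0.7 kcal/mol in eight of ten: this step lies at the upper edge of that span. Between B3LYP/def2-SVP and B3LYP-D3(BJ)/def2-SVP the class's median move is small, -0.1 kcal/mol: on a next step of this class computed alike it is the allowance that counts: 1.2 kcal/mol around the barrier at B3LYP/def2-SVP with the median added, as in eight of ten or more of these steps. For this step the sum is 65.0 kcal/mol and the barrier at B3LYP-D3(BJ)/def2-SVP 65.8 kcal/mol: 0.8 kcal/mol apart, within the allowance; taken as it is, the barrier at B3LYP/def2-SVP misses that at B3LYP-D3(BJ)/def2-SVP by 0.7 kcal/mol; this step is one of the 196 steps counted.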